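`CO[C:2]([O:9][CH2:3][C:1](c1ccccc1)=[CH2:8])=[S:4]>>CO[C:2](=[O:9])[S:4][CH2:8][C:1](c1ccccc1)=[CH2:3]`

`COC[C:1](=[CH2:8])[CH2:3][O:9][C:2](OC)=[S:4]>>COC[C:1]([CH2:8][S:4][C:2](OC)=[O:9])=[CH2:3]`

Each of the two reactions drawn here, read from left to right, is a [3,3] rearrangement of an O-allylic thiono compound to the S-allylic thiolo compound, drawn as one step.

Same in both: the reacting core. Each starting molecule has a thiocarbonyl carbon, C2, carrying a methoxy group, a double bond to S4 and a single bond to O9. O9 runs on to the methylene C3, C3 sits on the alkene carbon C1, and C1 is double-bonded to the terminal methylene C8. Walk the chain S4, C2, O9, C3, C1, C8: six atoms. S4-C8 forms and joins the two ends of that chain; O9-C3 breaks.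

The one group that changes is the remaining substituent on C1: a phenyl ring, attached through a ring carbon, in the phenyl member, and a methoxymethyl group, attached through its methylene carbon, in the methoxymethyl member. C1 is part of the chain. It is bonded directly to C3 and to C8, the two carbons where a bond breaks and a bond forms, and no bond to C1 itself forms or breaks as drawn.

In each product, C2 carries the methoxy group, a double bond to O9 and a single bond to S4. S4 sits on the methylene C8, and C1 keeps its group and is double-bonded to C3, now the terminal methylene.

Which barrier is the lower is said only for gaps over 1.0 kcal/mol; each structure is the one optimised in the gas phase, with the solvent model added by a single-point calculation; the kind of energy and the level stay the same throughout: electronic energy, at B3LYP-D3(BJ)/def2-SVP; for either member a barrier is the height above the reactant at its lowest located minimum.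

In the gas phase one finds a barrier of 23.7 kcal/mol for the phenyl member and of 26.0 kcal/mol for the methoxymethyl member; between the two lies a gap of 2.3 kcal/mol, the phenyl member being the lower.

For the phenyl member the barrier in a conductor-like polarizable continuum model of toluene is 23.4 kcal/mol, for the methoxymethyl member it is 25.1 kcal/mol; between the two lies a gap of 1.7 kcal/mol, the phenyl member being the lower.

The phenyl member's barrier moves by -0.3 kcal/mol from the gas phase to the conductor-like model of toluene, the methoxymethyl member's by -0.9 kcal/mol: the gap (the methoxymethyl member's barrier less the phenyl member's) goes from +2.3 kcal/mol to +1.7 kcal/mol and so moves by 0.6 kcal/mol.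

Across 143 counted pairs of 121 reactions in this class, a barrier's move has a median size of 0.9 kcal/mol, a gap's move one of 0.3 kcal/mol, and eight of ten gaps move by no more than 0.7 kcal/mol; of the 79 pairs whose gap is called in the gas phase, the order in the conductor-like model of toluene is the same in 72, the reverse in none and too close to call in 7; this pair is among those counted.

Should a further pair of this class come up, the estimate of the gap in the conductor-like model of toluene is the gap in the gas phase, to within 0.7 kcal/mol in eight cases of ten; against a gap's 0.3 kcal/mol, a barrier's own median move is 0.9 kcal/mol: twice as much or more; the 0.7 kcal/mol comes from the spread of the gaps' moves and says nothing of the error of the continuum model.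

Worked on this pair: a move of 0.6 kcal/mol, within the allowance of 0.7 kcal/mol; and the order stands: the lower barrier is the phenyl member's in the gas phase and in the conductor-like model of toluene.

How often such an estimate holds was counted on some computed cases of the class; for further cases it may hold less often.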